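`c1csc(/[CH:4]=[CH:1]/[CH:9]=[CH2:8])c1.N#C[C:6](C#N)=[CH2:2]`

Begin with the ring of six atoms at the transition state, C4, C1, C9, C8, C2 and C6, and see where those atoms come from in `c1csc(/[CH:4]=[CH:1]/[CH:9]=[CH2:8])c1.N#C[C:6](C#N)=[CH2:2]>>N#C[C:6]1(C#N)[C@@H:4](c2cccs2)[CH:1]=[CH:9][CH2:8][CH2:2]1`. The atoms C4, C1, C9 and C8 make up the four-carbon chain of the left-hand molecule, with a thiophene ring on C4. The remaining two, C2 and C6, are the double-bonded pair of the second molecule, and C6 carries two cyano groups. The step drawn here, read from left to right, is a Diels-Alder reaction.

What changes in the drawing? Two bonds form, C8-C2 and C4-C6. C1-C4 drops to a single bond, and so do C8-C9 and C2-C6, while C9-C1 rises to a double bond. The product is a six-membered ring with the thiophene ring and the two cyano groups on neighbouring ring carbons.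

Now the open questions. How high is the saddle point between the two molecules and that ring? And when somebody quotes the barrier, which number do you hear? You need a convention for a start. Here the level is ωB97M-V/def2-TZVP//B3LYP-D3(BJ)/def2-SVP in the gas phase, energies are told in electronic energy and a barrier is measured from the separated molecules, save where something else is named. For this saddle point the calculation gives a barrier that comes to 8.1 kcal/mol above the separated molecules, in electronic energy at ωB97M-V/def2-TZVP//B3LYP-D3(BJ)/def2-SVP in the gas phase.

Now bring in the zero-point energy, and you have a barrier that comes to 9.9 kcal/mol above the separated molecules, in electronic energy with zero-point energy at ωB97M-V/def2-TZVP//B3LYP-D3(BJ)/def2-SVP in the gas phase. Enthalpy comes next, with a barrier that comes to 9.3 kcal/mol above the separated molecules, in enthalpy at ωB97M-V/def2-TZVP//B3LYP-D3(BJ)/def2-SVP in the gas phase.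

What is the free energy of activation? It is the quantity that stands in the exponent of the rate constant in transition state theory. The calculation has a barrier that comes to 23.0 kcal/mol above the separated molecules, in free energy (harmonic, 1 atm) at ωB97M-V/def2-TZVP//B3LYP-D3(BJ)/def2-SVP in the gas phase. Give the low modes their other treatment and you meet a barrier that comes to 23.8 kcal/mol above the separated molecules, in free energy (low modes after Grimme, 1 atm) at ωB97M-V/def2-TZVP//B3LYP-D3(BJ)/def2-SVP in the gas phase. What does the standard state do? Going back to the harmonic treatment, you find a barrier that comes to 21.1 kcal/mol above the separated molecules, in free energy (harmonic, 1 M) at ωB97M-V/def2-TZVP//B3LYP-D3(BJ)/def2-SVP in the gas phase. With both changes in place, you arrive at a barrier that comes to 21.9 kcal/mol above the separated molecules, in free energy (low modes after Grimme, 1 M) at ωB97M-V/def2-TZVP//B3LYP-D3(BJ)/def2-SVP in the gas phase.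

Where does the step lead? The step has a reaction energy that comes to -39.8 kcal/mol between the minima at the two ends of the path, in electronic energy at ωB97M-V/def2-TZVP//B3LYP-D3(BJ)/def2-SVP in the gas phase. The calculation also gives a reaction energy that comes to -31.5 kcal/mol between the minima at the two ends of the path, in electronic energy at B3LYP-D3(BJ)/def2-SVP in the gas phase.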